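`COC(=O)O[C:4]1=[CH:3][C@H:9](c2ccccc2)[N:5]=[N:2][CH2:7]1`

You are looking at two bonds, C9-N5 and C7-N2, in this reaction: `COC(=O)O[C:4]1=[CH:3][C@H:9](c2ccccc2)[N:5]=[N:2][CH2:7]1>>COC(=O)O[C:4](/[CH:3]=[CH:9]\c1ccccc1)=[CH2:7].[N:5]#[N:2]`. The step drawn here, read from left to right, is a retro-Diels-Alder loss of dinitrogen from a 3,6-dihydropyridazine to a diene. What do you start from? The reactant `COC(=O)O[C:4]1=[CH:3][C@H:9](c2ccccc2)[N:5]=[N:2][CH2:7]1` is a six-membered ring of four carbons and two nitrogens. Inside that ring, N2-N5 is drawn as a double bond, and C3-C4 is drawn as a double bond as well. What do you end with? Two separate molecules stand on the product side: the open-chain diene `[CH2:7]=[C:4](/[CH:3]=[CH:9]\c1ccccc1)OC(=O)OC` and dinitrogen, `[N:5]#[N:2]`. Which bonds are gone? C9-N5 and C7-N2 both break, and the ring opens at those two places. Which bonds are new? As drawn, no two atoms that were apart in the reactant become bonded; each new feature is a change of order between atoms already joined. C9-C3 rises to a double bond, C4-C7 rises to a double bond, and C3-C4 drops to a single bond. N2-N5 gains a third bond and is the triple bond of dinitrogen. What sits at the reacting atoms? The phenyl group sits on C9, which is a stereocentre in the reactant and a doubly bonded carbon in the diene. The methyl carbonate group sits on C4 through an oxygen. C7 is a methylene carbon in the ring and the methylene end of the diene. Across the new C3-C9 double bond, C4 and the phenyl group are drawn cis. Both reaction energies are differences between the separate, relaxed molecules of the two sides, product side less reactant side; the class is one in which one molecule becomes two; everything here is at B3LYP-D3(BJ)/def2-SVP in the gas phase, the geometries and harmonic frequencies too. The correction of this step is -4.1 kcal/mol: its reaction energy is -32.3 kcal/mol in electronic energy and -36.4 kcal/mol with zero-point energy. The correction is a change in zero-point energy, the energy that every vibration keeps even at absolute zero: two molecules made from one have fewer vibrations together than the one had. Taking every class together, over 8,144 computed steps in which one molecule becomes two, none larger than 24 non-hydrogen atoms, the median correction is -3.8 kcal/mol, four in five from -5.0 kcal/mol to -2.4 kcal/mol; without a class to go by, the estimate is the electronic reaction energy less 3.8 kcal/mol, give or take 1.4 kcal/mol. -4.0 kcal/mol is the median correction of 345 counted steps of this one class; four in five of them lie from -4.3 kcal/mol to -3.7 kcal/mol; this step's own correction lies inside that range. On a further step of the class the estimate of the reaction energy with zero-point energy is its electronic reaction energy less 4.0 kcal/mol, give or take 0.3 kcal/mol, that range's farthest reach from its median; what the margin covers is the correction's spread, not the error of a reaction energy. For this step the coarser estimate is -36.1 kcal/mol, the computed value -36.4 kcal/mol: 0.3 kcal/mol away, inside the coarser rule's margin of 1.4 kcal/mol. By the class's rule the estimate is -32.3 kcal/mol less 4.0 kcal/mol, or -36.3 kcal/mol: a gap of 0.1 kcal/mol to the computed -36.4 kcal/mol, inside that rule's margin of 0.3 kcal/mol; of the two the class's rule lands nearer.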